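`N[CH-:3][N+:8](O)=[CH2:4].[CH4:2]`

An amino group and one hydrogen sit on the carbanionic carbon C3, and the neighbouring atom is the cationic nitrogen N8. N8 bears a hydroxyl group and a double bond to the methylene end C4. Partner A is `[CH2:4]=[N+:8](O)[CH-:3]N`, which bears C3, C4 and N8, and partner B is `[CH4:2]`, which bears C2 and H2. Partner B carries four hydrogens on C2 and no other group. Two bonds form, C3-C2 and C4-H2, and one breaks, C2-H2, all in the same step. The product has C2 as a methyl group on C3 and C4 as a methyl group on N8. Throughout, charges are IAO charges and bond orders are Wiberg bond orders in the IAO basis, at B3LYP-D3(BJ)/def2-SVP.

From these structures one would expect a demanding step because partner B would offer no polarizable pi system. The forecaster reasoned that C2-H2 would need a great deal of stretching before the new bonds gained strength. It reasoned that the amino group would favour carbon-carbon bond formation at C3. It reasoned that the hydroxyl group on N8 would slightly lower the reactivity of partner A. The forecaster concluded that the barrier would reflect this demand. It argued that C2-H2 would have to weaken substantially before C3 could bond to the methyl carbon. The forecaster expected C2-H2 to be strongly stretched at the transition state. It expected C3-C2 to stay long there. It concluded that C2-H2 would be further along than C3-C2.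

The optimised transition state has 2.61 Å for C3-C2 and 1.39 Å for C4-H2 and 1.47 Å for C2-H2 at the transition state. For the forming carbon-carbon bond, the forecast of 2.25 Å for C3-C2 was 0.36 Å too short. The forecast of 1.40 Å for C2-H2 was 0.07 Å too short, which counts as a hit. Along the path C4-H2 and C2-H2 change together, and the path has a single stage.

How far has each bond come? C3-C2 has covered 23% of the way to its product bond order at the transition state, and C2-H2 has covered 52% of the way to its product bond order. On the relation of these two bonds, the blind forecast that C2-H2 would be further along than C3-C2 at the transition state holds: at the transition state, C3-C2 is less advanced than C2-H2. C4-H2 has covered 53% of the way to its product bond order at the transition state. The transition state is central, and on average the three forming and breaking bonds stand at 43% of their change in bond order at the transition state.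

How high is the climb to this structure? In what comes next, barriers are counted from the separated molecules; unless something else is named they are given in electronic energy, in the gas phase, at M06-2X/def2-TZVP//B3LYP-D3(BJ)/def2-SVP. The calculation gives a barrier of 31.2 kcal/mol in electronic energy above the separated molecules at M06-2X/def2-TZVP//B3LYP-D3(BJ)/def2-SVP in the gas phase. The blind forecast of 45.0 kcal/mol for the barrier in electronic energy above the separated molecules at M06-2X/def2-TZVP//B3LYP-D3(BJ)/def2-SVP in the gas phase was 13.8 kcal/mol too high.

What does it cost to bend each partner into shape? The 26.6 kcal/mol of electronic energy to distort partner A, the 33.8 kcal/mol of electronic energy to distort partner B and the electronic interaction energy of -30.9 kcal/mol between them add up to the barrier of 29.5 kcal/mol in electronic energy above the separated molecules at B3LYP-D3(BJ)/def2-SVP in the gas phase. The electronic distortion energy of partner A at B3LYP-D3(BJ)/def2-SVP in the gas phase, 26.6 kcal/mol, is smaller than that of partner B, 33.8 kcal/mol.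

Which partner gives electrons? Partner A has given up 0.23 e of charge at the transition state, and partner B has taken up 0.23 e of charge at the transition state. On the orbital side, the gap from the HOMO of partner A to the LUMO of partner B at B3LYP-D3(BJ)/def2-SVP, 6.1 eV, is smaller than the gap from the HOMO of partner B to the LUMO of partner A at B3LYP-D3(BJ)/def2-SVP, 10.6 eV.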